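Student: When somebody quotes "the barrier" of a step, how many numbers can that one word stand for?

Tutor: Let us take one step and begin with its structures: `C=C/[CH:9]=[N+:5](/C)[O-:1].N#CC[N:3]=[CH2:2]>>C=C[C@@H:9]1[N:5](C)[O:1][N:3](CC#N)[CH2:2]1`. On the left, C9 carries a vinyl group and one hydrogen and is double-bonded to N5. N5 bears a methyl group and O1, with a formal positive charge on N5 and a formal negative charge on O1. In the partner, C2 is a methylene end double-bonded to N3, and N3 carries the cyanomethyl group.

The step drawn here, read from left to right, is a 1,3-dipolar cycloaddition of a nitrone to an imine. This way round is computed here as a rival to the other one; whether partners of these two kinds take it in an experiment is not said here.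

Now read the bonds. C9-C2 forms and O1-N3 forms. C9-N5 and C2-N3 each drop to a single bond. The product, `C=C[C@H]1CN(CC#N)ON1C`, has a five-membered ring with the vinyl group and the cyanomethyl group as substituents. The saddle point between the two ends has the exo shape.

That leaves open questions. How high is this saddle point? How far does the number move when the geometries stay put and only the method of computing the energy is swapped? And where does the step lead?

Quoting a barrier means naming what is counted and from where. First the convention: what follows is electronic energy at ωB97M-V/def2-TZVP on geometries from B3LYP-D3(BJ)/def2-SVP in the gas phase wherever nothing else is named, with each barrier counted from the separated molecules. On that footing, the calculation gives the step a barrier in electronic energy above the separated molecules at ωB97M-V/def2-TZVP//B3LYP-D3(BJ)/def2-SVP in the gas phase that comes to 22.3 kcal/mol.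

Next, put the methods beside one another on the very same structures. With the saddle point and the minima on both sides kept as optimised at B3LYP-D3(BJ)/def2-SVP, the barrier in electronic energy above the separated molecules in the gas phase comes to 17.5 kcal/mol at B3LYP-D3(BJ)/def2-SVP, 15.2 kcal/mol at PBE0-D3(BJ)/def2-SVP, 18.1 kcal/mol at ωB97X-D/def2-SVP and 22.3 kcal/mol at ωB97M-V/def2-TZVP.

Now take the method that produced the geometries as the reference point and go through the other two levels on the same basis set, one at a time. In electronic energy in the gas phase, the change from B3LYP-D3(BJ)/def2-SVP to PBE0-D3(BJ)/def2-SVP//B3LYP-D3(BJ)/def2-SVP lowers the barrier, counted from the separated molecules, by 2.3 kcal/mol. In electronic energy in the gas phase, the change from B3LYP-D3(BJ)/def2-SVP to ωB97X-D/def2-SVP//B3LYP-D3(BJ)/def2-SVP moves the barrier, counted from the separated molecules, by 0.6 kcal/mol, which counts as about the same.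

Last comes the far end of the path, the ring itself. The calculation finds a reaction energy of 18.2 kcal/mol in electronic energy between the minima at the two ends of the path at B3LYP-D3(BJ)/def2-SVP in the gas phase. It also finds a reaction energy of 10.7 kcal/mol in electronic energy between the minima at the two ends of the path at ωB97M-V/def2-TZVP//B3LYP-D3(BJ)/def2-SVP in the gas phase.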